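`COC(OC)[C:9]1=[C:5](C(F)(F)F)[C@@H:8]2CC[C@H:7]1[C:1]2=[O:4]>>COC(OC)[C:9]1=[CH:7]CC[CH:8]=[C:5]1C(F)(F)F.[C-:1]#[O+:4]`

`CCC[C:9]1=[C:5](C(F)(F)F)[C@H:8]2CC[C@@H:7]1[C:1]2=[O:4]>>CCC[C:9]1=[CH:7]CC[CH:8]=[C:5]1C(F)(F)F.[C-:1]#[O+:4]`

Each of the two reactions drawn here, read from left to right, is a cheletropic loss of carbon monoxide from a cyclic ketone to a diene.

The single change between the two structures lies on C9: the dimethoxymethyl member carries there a carbon with two methoxy groups and one hydrogen, the propyl member an unbranched chain of three carbons. The ring skeleton and its other substituent are common to both. Each molecule is a bicyclic ketone: a six-membered carbon ring, made up of C5, C7, C8, C9 and two methylene carbons, is spanned between C7 and C8 by the carbonyl carbon C1, which bears O4. C9 and C5 are joined by a double bond, and C5 carries a trifluoromethyl group. C7 and C8 each bear one hydrogen.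

In both reactions two bonds break, C8-C1 and C7-C1, and none forms. C1 and O4 come away as carbon monoxide. Within the six-membered ring, C8-C5 rises to a double bond, C9-C7 rises to a double bond, and C5-C9 drops to a single bond; outside it, C1-O4 rises to a triple bond. The varied group stands on C9, an atom that keeps all its neighbours while both of its ring bonds change their drawn order. C9 is next to C7, one of the two atoms that part from C1. The bonds inside the group are drawn alike on both sides. The second product is a cyclic diene that keeps the six-membered ring, with the varied group on C9 and the trifluoromethyl group on C5.

Both members' barriers are counted from the reactant at its lowest located minimum; all barriers here are electronic energies from one level, B3LYP-D3(BJ)/def2-SVP; a gap is called only where it is larger than 1.0 kcal/mol; one set of geometries, from the gas phase, serves both media.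

In the gas phase the barrier is 34.5 kcal/mol for the dimethoxymethyl member and 35.7 kcal/mol for the propyl member: the two lie 1.2 kcal/mol apart, and the dimethoxymethyl member has the lower barrier.

The dimethoxymethyl member comes to a barrier of 36.0 kcal/mol in a conductor-like polarizable continuum model of acetonitrile, the propyl member to one of 37.5 kcal/mol; the gap is 1.5 kcal/mol, and the lower barrier is the dimethoxymethyl member's.

Going from the gas phase to the conductor-like model of acetonitrile, the barrier of the dimethoxymethyl member moves by +1.5 kcal/mol, that of the propyl member by +1.8 kcal/mol: the gap (the propyl member's barrier less the dimethoxymethyl member's) goes from +1.2 kcal/mol to +1.5 kcal/mol and so moves by 0.3 kcal/mol.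

For the 320 pairs counted in this class, which 264 reactions make up, by size, the median move is 2.0 kcal/mol for a barrier and 0.3 kcal/mol for a gap, and eight gaps of ten move by 0.6 kcal/mol or less; the order that is called in the gas phase, in 131 pairs, stands in the conductor-like model of acetonitrile in 116, is turned round in none and is too close to call in 15; this pair is among those counted.

When a further pair of the class is taken up, the gap in the gas phase stands for the gap in the conductor-like model of acetonitrile, give or take 0.6 kcal/mol in eight cases of ten; the barriers themselves move at least twice as far: 2.0 kcal/mol in the median against 0.3 kcal/mol; what is counted is what the change of medium does to a pair's gap, not the error of the continuum model.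

This pair's own move of the gap, 0.3 kcal/mol, lies within the 0.6 kcal/mol that covers eight cases of ten; and the order stands: the lower barrier is the dimethoxymethyl member's in the gas phase and in the conductor-like model of acetonitrile.

How often such an estimate holds was counted on some computed cases of the class; for further cases it may hold less often.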